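In the step `C=[C:5]=[N:3][C:7](=O)[C:8](C)=O>>C=[C:5]([N:3]=[C:7]=O)[C:8](C)=O`, which bonds change between the labelled atoms, and where does its barrier stand among the steps of its class?

C7 bears a carbonyl oxygen and stands between N3 and C8, and C8 is the carbonyl carbon of an acetyl group, with a methyl group and an oxygen of its own. A class means here the same pattern of bonds that form, break or change their order, between the same elements; its members are steps of two public data sets, computed anew.

The reactant is an acylated ketenimine. C5 carries one double bond to a methylene end and another to N3. N3 has two neighbours, C5 and C7. None of the atoms C5, N3, C7 and C8 bears a hydrogen, and no hydrogen changes place in this step. Neither molecule as drawn holds a ring. One molecule goes in and one comes out, and the product is an isomer of the reactant.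

In the step the acetyl group passes from C7 to C5, across N3. C8-C7 breaks, and C8-C5 forms as the new bond. N3-C7 rises to a double bond, and C5-N3 drops to a single bond. C8 keeps its methyl group and its oxygen and exchanges C7 for C5 as its third neighbour. The methylene end stays on C5, and the oxygen stays on C7. At the saddle point the reacting atoms C5, N3, C7 and C8 form a ring of four atoms.

The product is an isocyanate. C7 now has two neighbours, N3 and its oxygen, each joined by a double bond, and C5 now bears the acetyl group beside N3 and the methylene end.

Gas phase, electronic energies, barriers from the minimum at the reactant end of the path; the geometries come from B3LYP-D3(BJ)/def2-SVP. Between B3LYP/def2-SVP and B3LYP-D3(BJ)/def2-SVP this step's barrier moves by -1.3 kcal/mol: from 69.4 kcal/mol to 68.1 kcal/mol. For that change the class's median is -0.6 kcal/mol over 135 steps computed alike; eight of ten lie between -1.4 kcal/mol and +0.3 kcal/mol; this step lies inside that span. What to allow for on a next step of this class computed alike: 0.9 kcal/mol around the barrier at B3LYP/def2-SVP with the class's median added, as in eight of ten or more of these steps. For this step too the sum came within the allowance: 68.8 kcal/mol, 0.7 kcal/mol from its barrier at B3LYP-D3(BJ)/def2-SVP; taken as it is, the barrier at B3LYP/def2-SVP misses that at B3LYP-D3(BJ)/def2-SVP by 1.3 kcal/mol; this step is one of the 135 steps counted.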